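We start with what stands on the reacting atoms. In `O=c1[cH:8][cH:2][cH:6][cH:5]o1`, C5 carries the ring oxygen, C8 sits next to the lactone carbonyl carbon, and C6 and C2 lie between them. In `[CH2:7]=[CH:9]OC(=O)OC`, C9 carries the oxygen of the methyl carbonate and C7 is a bare methylene end. We write the whole step on the board: `O=c1o[cH:5][cH:6][cH:2][cH:8]1.COC(=O)O[CH:9]=[CH2:7]>>COC(=O)O[C@H:9]1[C@@H:8]2C(=O)O[C@@H:5]([CH:6]=[CH:2]2)[CH2:7]1`. The step drawn here, read from left to right, is a Diels-Alder reaction of a 2-pyrone with an alkene.

Two bonds form, C8-C9 and C5-C7. In the same step C2-C6 rises to a double bond, and C8-C2, C6-C5 and C9-C7 each drop to a single bond.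

How high should the climb be? The forecaster reasoned that the pyrone ring would give up its delocalization in this step. It thought that this price should raise the barrier above that of an open-chain diene. The forecaster judged that the carbonate oxygen would be a weaker donor than an amine, so polarization should help only a little. The forecaster reasoned that two pi bonds would become sigma bonds, and that the step should stay clearly downhill. It thought the lost delocalization would temper that gain.

Before any energy goes on the board, we agree on terms: the level is ωB97M-V/def2-TZVP//B3LYP-D3(BJ)/def2-SVP in the gas phase, the energies are given in electronic energy and a barrier is counted from the separated molecules, unless something else is named. For the step in front of us the calculation gives a barrier of 20.2 kcal/mol at ωB97M-V/def2-TZVP//B3LYP-D3(BJ)/def2-SVP in the gas phase, in electronic energy, above the separated molecules. On the height of the climb, the blind forecast of 27.0 kcal/mol for the barrier in electronic energy above the separated molecules at ωB97M-V/def2-TZVP//B3LYP-D3(BJ)/def2-SVP in the gas phase turned out 6.8 kcal/mol too high.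

Where do we start the count? The two partners also form a complex at the reactant end of the path. From that minimum the climb comes out as a barrier of 25.4 kcal/mol at ωB97M-V/def2-TZVP//B3LYP-D3(BJ)/def2-SVP in the gas phase, in electronic energy, above the complex of the two partners. The distance between the two zeros has a number of its own. Counted from the complex of the two partners the barrier in electronic energy at B3LYP-D3(BJ)/def2-SVP in the gas phase is 7.2 kcal/mol higher than counted from the separated molecules. The depth of the complex is no sharp number here: in a double-zeta basis close partners borrow each other's basis functions, and that lowers both the complex and the transition state by a few kcal/mol against the separated molecules.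

Now we keep these structures and change only the level. One set of structures, the saddle point and the minima on both sides as optimised at B3LYP-D3(BJ)/def2-SVP, gives a barrier in electronic energy above the separated molecules in the gas phase of 15.8 kcal/mol at B3LYP-D3(BJ)/def2-SVP, 25.3 kcal/mol at B3LYP/6-31G(d), 15.6 kcal/mol at B3LYP-D3(BJ)/6-31G(d), 20.8 kcal/mol at ωB97X-D/6-311+G(d,p) and 20.2 kcal/mol at ωB97M-V/def2-TZVP. We take the shifts one at a time, and the first runs like this: in electronic energy in the gas phase, the change from B3LYP-D3(BJ)/def2-SVP to B3LYP/6-31G(d)//B3LYP-D3(BJ)/def2-SVP raises the barrier, counted from the separated molecules, by 9.5 kcal/mol. The second concerns the same functional with its correction kept: in electronic energy in the gas phase, the change from B3LYP-D3(BJ)/def2-SVP to B3LYP-D3(BJ)/6-31G(d)//B3LYP-D3(BJ)/def2-SVP moves the barrier, counted from the separated molecules, by 0.2 kcal/mol: the two values count as about the same. The third brings in the remaining functional of this comparison: in electronic energy in the gas phase, the change from B3LYP-D3(BJ)/def2-SVP to ωB97X-D/6-311+G(d,p)//B3LYP-D3(BJ)/def2-SVP raises the barrier, counted from the separated molecules, by 5.0 kcal/mol.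

That leaves the question of where the step leads. We find a reaction energy of -31.3 kcal/mol at ωB97M-V/def2-TZVP//B3LYP-D3(BJ)/def2-SVP in the gas phase, in electronic energy, between the separate, relaxed molecules of the two sides. The blind forecast of -21.0 kcal/mol for the reaction energy in electronic energy between the separate, relaxed molecules of the two sides at ωB97M-V/def2-TZVP//B3LYP-D3(BJ)/def2-SVP in the gas phase turned out 10.3 kcal/mol too high. We note a reaction energy of -26.1 kcal/mol at ωB97M-V/def2-TZVP//B3LYP-D3(BJ)/def2-SVP in the gas phase, in electronic energy, between the minima at the two ends of the path. We also have a reaction energy of -19.3 kcal/mol at B3LYP-D3(BJ)/def2-SVP in the gas phase, in electronic energy, between the minima at the two ends of the path.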